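Notes to self on what "the barrier" means for this elimination. Start with the drawing: `C[O-:3].C[CH:9](C)[CH2:6][Br:7]>>C[OH:3].C[C:9](C)=[CH2:6].[Br-:7]`. The base is `C[O-:3]`, with the formal negative charge on O3 and one methyl group beside it. The substrate is `C[CH:9](C)[CH2:6][Br:7]`. C9 carries two methyl groups, the hydrogen H9 and the methylene carbon C6, and C6 carries Br7. Reading across the arrow: O3-H9 forms, H9-C9 breaks, C6-Br7 breaks, and C9-C6 rises to a double bond. The products are `CO`, `C=C(C)C` and `[Br-]`. The transition state has the anti shape.

What would one guess from the structures alone? The forecaster reasoned that the two methyl groups on C9 would stabilise the forming alkene and so pull the transition state down. It reasoned that the negative charge would spread from O3 toward the leaving Br7, and that a polar continuum would stabilise this spread charge. It expected the continuum to remove the ion-dipole well of the gas phase, so the count from separated molecules should give a middling barrier. For the reaction energy, the forecaster argued that bromide should be the weaker base and that the new double bond would pay back part of the cost of the broken bonds. It thought that taking hydrogen and bromine off the skeleton would cost energy, so the release should stay moderate.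

Convention before any number: the level is ωB97M-V/def2-TZVP//B3LYP-D3(BJ)/ma-def2-SVP (with p functions on hydrogen) in a conductor-like polarizable continuum model of acetonitrile and the energies are given in electronic energy, unless something else is named; a barrier is counted from the separated molecules; the geometries were optimised in that medium too. With that fixed, the saddle point has a barrier in electronic energy above the separated molecules at ωB97M-V/def2-TZVP//B3LYP-D3(BJ)/ma-def2-SVP (with p functions on hydrogen) in a conductor-like polarizable continuum model of acetonitrile that comes to 4.5 kcal/mol. On the barrier, the blind forecast of 15.0 kcal/mol for the barrier in electronic energy above the separated molecules at ωB97M-V/def2-TZVP//B3LYP-D3(BJ)/ma-def2-SVP (with p functions on hydrogen) in a conductor-like polarizable continuum model of acetonitrile lies 10.5 kcal/mol over the calculated value. The two sides of the equation are separated by a -42.7 kcal/mol reaction energy in electronic energy between the separate, relaxed molecules of the two sides at ωB97M-V/def2-TZVP//B3LYP-D3(BJ)/ma-def2-SVP (with p functions on hydrogen) in a conductor-like polarizable continuum model of acetonitrile. The blind forecast of -22.0 kcal/mol for the reaction energy in electronic energy between the separate, relaxed molecules of the two sides at ωB97M-V/def2-TZVP//B3LYP-D3(BJ)/ma-def2-SVP (with p functions on hydrogen) in a conductor-like polarizable continuum model of acetonitrile lies 20.7 kcal/mol over the calculated value.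

Now the starting point of the count. Taking the other zero, the same saddle point has a barrier in electronic energy above the complex of the two partners at ωB97M-V/def2-TZVP//B3LYP-D3(BJ)/ma-def2-SVP (with p functions on hydrogen) in a conductor-like polarizable continuum model of acetonitrile that comes to 8.3 kcal/mol. At the level of the geometry, counted from the complex of the two partners the barrier in electronic energy at B3LYP-D3(BJ)/ma-def2-SVP (with p functions on hydrogen) in a conductor-like polarizable continuum model of acetonitrile is 2.2 kcal/mol higher than counted from the separated molecules. One caution: in a basis of this size each partner borrows the other's basis functions once the two are close, which lowers the complex and the transition state by a few kcal/mol against the separated molecules (basis-set superposition).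

Next the level of theory, geometries untouched: with the saddle point and the minima on both sides kept as optimised at B3LYP-D3(BJ)/ma-def2-SVP (with p functions on hydrogen), the barrier in electronic energy above the separated molecules in a conductor-like polarizable continuum model of acetonitrile comes to 1.9 kcal/mol at B3LYP-D3(BJ)/ma-def2-SVP (with p functions on hydrogen), 4.2 kcal/mol at M06-2X/def2-TZVP, 0.7 kcal/mol at PBE0-D3(BJ)/def2-TZVP and 4.5 kcal/mol at ωB97M-V/def2-TZVP.

Finally the surroundings, taken one after another. Going from the gas phase to a conductor-like polarizable continuum model of dichloromethane at B3LYP-D3(BJ)/ma-def2-SVP (with p functions on hydrogen), both on the geometries optimised in a conductor-like polarizable continuum model of acetonitrile, in electronic energy, raises the barrier, counted from the separated molecules, by 22.6 kcal/mol. Going from the gas phase to a conductor-like polarizable continuum model of acetonitrile at B3LYP-D3(BJ)/ma-def2-SVP (with p functions on hydrogen), both on the geometries optimised in a conductor-like polarizable continuum model of acetonitrile, in electronic energy, raises the barrier, counted from the separated molecules, by 24.9 kcal/mol. Going from the gas phase to a conductor-like polarizable continuum model of water at B3LYP-D3(BJ)/ma-def2-SVP (with p functions on hydrogen), both on the geometries optimised in a conductor-like polarizable continuum model of acetonitrile, in electronic energy, raises the barrier, counted from the separated molecules, by 25.3 kcal/mol.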